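`C=C[C:5]#[N+:2][O-:3].CC[C:9]#[C:7]C>>C=C[c:5]1[n:2][o:3][c:9](CC)[c:7]1C`

`[CH:5]#[N+:2][O-:3].CC[C:9]#[C:7]C>>CC[c:9]1[o:3][n:2][cH:5][c:7]1C`

One class holds both reactions shown: taken from left to right as drawn, either one is a 1,3-dipolar cycloaddition of a nitrile oxide to an alkyne.

The vinyl member and the hydrogen member differ in one group, the one on C5: a vinyl group in the vinyl member, a hydrogen atom in the hydrogen member. On the left-hand side of each reaction stand two molecules. One is the nitrile oxide, a chain of C5, N2 and O3 with a triple bond C5-N2, a formal positive charge on N2 and a formal negative charge on O3. The other is the same alkyne in both members, with a triple bond C7-C9, a methyl group on C7 and an ethyl group on C9. On the right-hand side stands one molecule, an isoxazole, whose ring of five atoms runs C5, N2, O3, C9, C7 and closes on C5. Two new bonds stand there that the left-hand side lacks: C5-C7 and O3-C9. No pair of bonded atoms is parted. C5-N2 and C7-C9, triple on the left-hand side, are double bonds in the ring as drawn, and the formal charges are gone. The changed group sits directly on an atom whose bonds change, on both sides: on C5 at the end of the nitrile oxide on the left-hand side, and on C5 between N2 and C7 in the ring on the right-hand side.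

Lower means more negative or less positive, and a lower member is named only where the two differ by more than 1.0 kcal/mol; reactants and products keep the structures optimised at B3LYP-D3(BJ)/def2-SVP, where their harmonic frequencies are computed as well; either member's reaction energy is a difference between the separate, relaxed molecules of the two sides: right-hand side less left-hand side; the level B3LYP-D3(BJ)/def2-SVP and the gas phase are common to the four reaction energies; the conditions behind a free energy are an ideal gas at 1 atm for each molecule, and 298.15 K; two molecules end as one in both reactions: translation and rotation are given up for vibration, a loss of entropy that the free energy counts and the electronic energy does not.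

The vinyl member's reaction energy in electronic energy amounts to -78.9 kcal/mol, the hydrogen member's to -80.2 kcal/mol; the hydrogen member's reaction energy is the lower of the two, by 1.3 kcal/mol.

In free energy the reaction energy of the vinyl member is -58.3 kcal/mol and that of the hydrogen member -61.7 kcal/mol; the hydrogen member's reaction energy is the lower of the two, by 3.4 kcal/mol.

The difference, the hydrogen member's reaction energy less the vinyl member's, is what a formal exchange would cost or give: the hydrogen member's reaction forwards together with the vinyl member's backwards.

The shifts from electronic energy to free energy are +20.6 kcal/mol (the vinyl member) and +18.5 kcal/mol (the hydrogen member); the difference reads -1.3 kcal/mol in electronic energy and -3.4 kcal/mol in free energy and so changes by 2.1 kcal/mol.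

For this class the count runs over 245 pairs, which draw on 172 reactions: 0.7 kcal/mol is the median size of a difference's change, 17.8 kcal/mol that of a reaction energy's shift; in eight pairs out of ten the change is 1.3 kcal/mol or less; for the 156 pairs that can be ranked in electronic energy, the ranking in free energy is the same in 143, reversed in none and too close to call in 13; this pair is one of the pairs counted for the class.

If a further pair from the class is to be judged, estimate the difference in free energy by the one in electronic energy; eight times out of ten the two lie within 1.3 kcal/mol; of the 156 ranked pairs the ranking survives in 143; for a single reaction energy the median shift is 17.8 kcal/mol: at least twice a difference's 0.7 kcal/mol; the 1.3 kcal/mol reflects how the differences scatter, not how accurate the harmonic treatment is.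

Held against that rule, this pair's difference changes by 2.1 kcal/mol, outside the rule's 1.3 kcal/mol; in electronic energy as in free energy, the lower reaction energy belongs to the hydrogen member.

How often such an estimate holds was counted on some computed cases of the class; for further cases it may hold less often.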